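Which bonds are made and broken in the step `COC(=O)[c:5]1c(=O)o[cH:1][cH:4][cH:9]1.CS[C:8](C)=[CH2:2]>>COC(=O)[C@:5]12C(=O)O[C@H:1]([CH:4]=[CH:9]1)[C@@:8](C)(SC)[CH2:2]2`, and what barrier belongs to it? As drawn, from left to right, this step is a Diels-Alder reaction of a 2-pyrone with an alkene. Two bonds have to be made: C5-C2 and C1-C8. No bond breaks as drawn: C5-C9, C4-C1 and C2-C8 each drops to a single bond, and C9-C4 rises to a double bond.

The pyrone is a six-membered ring of C5, C9, C4, C1, a ring oxygen and a lactone carbonyl carbon. Its double bonds C5-C9 and C4-C1 are joined through the single bond C9-C4, so C5 and C1 are the two ends of a four-carbon stretch. C5 carries a methyl ester group and is bonded to the lactone carbonyl carbon. C1 carries one hydrogen and is bonded to the ring oxygen. C9 and C4 each carry one hydrogen. The alkene has two different ends: C2 is a methylene end, and C8 carries a methyl group and a methylthio group. The labels join C5 to the methylene end and C1 to the end with the two groups.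

The product has a new six-membered carbocycle through C5, C2, C8, C1, C4 and C9, and the lactone unit bridges C5 and C1, so the skeleton is bicyclic. C5 now bears C2, the ester group, the lactone carbonyl carbon and C9. C1 bears C8, its hydrogen, the ring oxygen and C4. C8 bears C1, C2, the methyl group and the methylthio group.

Geometries from B3LYP-D3(BJ)/def2-SVP; on them electronic energies in the gas phase, barriers from the separated molecules. This step's barrier reads 17.2 kcal/mol at B3LYP-D3(BJ)/def2-SVP and 22.9 kcal/mol at B3LYP-D3(BJ)/def2-TZVP, a move by +5.7 kcal/mol. The 36 steps of its class computed alike show +4.8 kcal/mol in the median for that change, eight of ten between +3.5 kcal/mol and +6.1 kcal/mol: this step lies inside that span. What to allow for on a next step of this class computed alike: 1.3 kcal/mol around the barrier at B3LYP-D3(BJ)/def2-SVP with the class's median added, as in eight of ten or more of these steps. For this step too the sum came within the allowance: 22.0 kcal/mol, 0.9 kcal/mol from its barrier at B3LYP-D3(BJ)/def2-TZVP; without the median added the miss is 5.7 kcal/mol; this step is one of the 36 steps counted.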